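How high is the barrier for this step, and where do the moving protons sit at the transition state?

Let us take it slowly, beginning with what the forecaster could see and what it could not. It could see the drawn structures, the bonds that change, the level and the medium. It could see no number of the calculation.

The reaction as drawn is `CC[N@H+:10](CCn1c(N2CCN(C)CC2)nc2ccccc21)[C@:3](Oc1ccccc1)(OC(C)(C)C)[O-:8].[c:1]1(=[O:6])[nH:4]cccc1>>O([C@:3]([N:10](CC)CCn1c2ccccc2nc1N1CCN(C)CC1)(Oc1ccccc1)[OH:8])C(C)(C)C.[OH:6][c:1]1cccc[n:4]1`. In the substrate, C3 carries O8 with its negative charge and N10 with its positive charge and H10. In the pyridone, H4 sits on N4 and O6 sits on C1. Two bonds form, O8-H4 and H10-O6, while N10-H10 and N4-H4 break.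

What happens here is a proton relay via 2-pyridone which converts a zwitterionic tetrahedral adduct into the neutral one.

The forecaster reasoned that the separated charges on N10 and O8 would be very costly in the gas phase. It reasoned that neutralising them should release a great deal of energy even after paying for what it mistook for the less favourable tautomer of the pyridone (in the gas phase the hydroxy form is in fact slightly the more stable). A step of that kind should have a low barrier. The forecaster judged the alkoxide at O8 to be by far the strongest base present. It expected N4-H4 to be clearly stretched at the transition state. The forecaster reasoned that negative charge developing on the pyridone framework should make O6 increasingly basic. It expected this oxygen and the acidic ammonium to bring H10 into motion nearly simultaneously with H4. The forecaster concluded that both moving protons would sit in shared positions, H4 measured from N4 and H10 measured from O6.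

Now to the calculation.

The neural network potential OrbMol v2 yielded the coordinates and energies.

For the energies, values are gas-phase electronic energy, counted from the reactant-side minimum; at the start of the path the molecules form one complex.

The energy balance of the step is a -1.1 kcal/mol reaction energy from the first minimum to the last, where the products stay together as one complex. At this level and between these minima, the step releases less energy than the forecaster expected. The calculation puts the step at a barrier of 5.6 kcal/mol. The blind forecast of 3.5 kcal/mol for the barrier lay 2.1 kcal/mol too low. A single conformer and arrangement of the partners was followed, and a lower one may exist.

Now the moving protons. For H4, the optimised structures give N4-H4 at 1.05 Å at the reactant end and an N4-H4 distance of 1.35 Å at the saddle. The guess of 1.26 Å for N4-H4 was 0.09 Å too short.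

Its new partner O8 shows O8-H4 measuring 1.15 Å in the transition structure and an O8-H4 distance of 0.99 Å at the product end. At N10 the structures show N10-H10 at 1.04 Å at the reactant end of the path and an N10-H10 distance of 1.09 Å in the transition structure. N4-H4 in the transition state, 1.35 Å, is longer than N10-H10, 1.09 Å.

To see how far each bond has changed, we need one more measure. The Wiberg bond orders were computed with GFN2-xTB. Around H4 the saddle point shows O8-H4 with a bond order of 0.50 at the saddle point and N4-H4 with a bond order of 0.36. At N10 the calculation places N10-H10 with a bond order of 0.71. Among the bonds between heavy atoms, the saddle point shows C3-O8 with a bond order of 1.13 and O6-C1 with a bond order of 1.40.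

One bond remains. The computation yields H10-O6 with a bond order of 0.17. Its distances come to an H10-O6 distance of 1.00 Å in the path's last minimum and an H10-O6 distance of 1.54 Å at the transition state. The guess of 1.32 Å for H10-O6 ended up 0.22 Å too short. The potential imitates ωB97M-V with def2-TZVPD. The energy of the saddle point was lowered by three tenths of a kcal/mol, to agree with DFT on similar steps. Zero-point energy is missing from the electronic energies, while a hydrogen moves in this step.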